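Student: How high is the barrier when the methyl group of `[H]/N=C(/C)C(C)(C)N=O` moves over to the nitroso nitrogen, and what does the saddle point look like?

A good way to answer is to take a forecast that was made blind and then set the calculated values beside it. The forecaster had the drawn structures, the list of bonds that change, and the method. It had none of the calculated values.

Here is what the drawing says, with labels: `[H]/N=[C:6](/[CH3:8])[C:4](C)(C)[N:5]=O>>C[C:4](C)=[C:6]=N.O=[N:5][CH3:8]`. In the reactant the methyl carbon C8 sits on the imine carbon C6. C6 is bonded to C4, and C4 carries two methyl groups and the nitroso nitrogen N5. On the product side there are two molecules, `C[C:4](C)=[C:6]=N` and `[CH3:8][N:5]=O`. Between the two pictures C8-N5 forms, while C8-C6 breaks and C4-N5 breaks. The reacting atoms C6, C4, N5 and C8 form a ring of four atoms at the transition state.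

Now the reasoning of the forecast. The forecaster judged a saturated methyl group to be a poor migrating group, since its carbon would have to bridge two centres with a single directional orbital. It reasoned that a ring of this size would add to the cost. The forecaster thought the nitroso nitrogen a reasonable place to build a new bond. The forecaster argued that two sigma bonds break while only one forms, and it concluded that the barrier should be high. For the geometry, the forecaster pictured the methyl carbon at nearly equal distances from the carbon it leaves and the nitrogen it joins. It expected the breaking bond to be somewhat the shorter of the two, because attachment to nitrogen should come a little later. The forecaster reasoned that breaking and forming would roughly balance, so the transition state should be central.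

The RGD1 data set gives the saddle point and the energies: electronic energies at B3LYP-D3/TZVP in the gas phase, each side as the set optimised it, each molecule on its own. Ours, on the set's geometries, are the bond orders (Wiberg, IAO basis) and the IAO charges, at B3LYP-D3(BJ)/def2-SVP. The set assigned the saddle point to this reaction with a trained classifier, and it reports no path followed from it at a DFT level.

Take the geometry of the migrating methyl group. On the nitrogen side, the optimised saddle point has a C8-N5 distance of 2.02 Å at the transition state. For that contact, the forecast of 2.15 Å for C8-N5 is 0.13 Å longer than the calculated value and counts as a hit. On the carbon side the same structure shows a C8-C6 distance of 2.23 Å. The forecast of 2.05 Å for C8-C6 is 0.18 Å shorter than the calculated value. The guess that the breaking C8-C6 bond would be shorter than the forming C8-N5 bond does not hold. The other breaking bond appears with a C4-N5 distance of 1.78 Å.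

The bond orders tell how much of each bond is there. The methyl carbon has a bond order of 0.48 for C8-N5 and a bond order of 0.31 for C8-C6. Among the two breaking bonds, the bond order of C8-C6 at the transition state, 0.31, is smaller than that of C4-N5, 0.62. Between C4 and C6 the analysis finds a bond order of 1.17 for C4-C6 at the transition state.

As shares of the whole change: C8-N5 has made 46% of its change in bond order, and C8-C6 has made 69% of its change in bond order. For the bond to the nitroso group, C4-N5 has made 35% of its change in bond order. At the transition state, C8-N5 is less advanced than C8-C6, and at the transition state, C8-C6 is further along than C4-N5. On average the three forming and breaking bonds stand at 50% of their change in bond order at the transition state. How evenly the bonds change is expressed by a synchronicity of 0.81 at the transition state. On the position of the transition state, the blind forecast that the transition state would be central holds: the saddle point is central.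

That leaves your question about the energies. The two products come out with a reaction energy of 29.1 kcal/mol. The back reaction faces a reverse barrier of 40.9 kcal/mol above the separate products. In the forward direction the calculation gives a 70.0 kcal/mol barrier above the reactant. As to the height, the blind forecast of 57.0 kcal/mol for the barrier lies 13.0 kcal/mol under the calculated value.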